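The forecaster thought at once of a carbon shifting from one end of a three-atom unit to the other. I keep that thought in mind and read the structures for myself.

The reactant is `[H]/N=[C:1](/[CH:7]=[C:3](/C)N)[CH2:8]N`. C8 is a methylene carbon with an amino group on it. It is bonded to C1, the imine carbon. C1 is bonded to C7, and C7 is double-bonded to C3. C3 bears a methyl group and an amino group. The product is `C[C:3](N)([CH:7]=[C:1]=N)[CH2:8]N`. There C8 is bonded to C3. So C8-C1 breaks and C8-C3 forms. C3-C7 drops to a single bond. C1-C7 rises to a double bond. The four reacting atoms C8, C1, C7 and C3 make a ring of four at the saddle point.

Now the forecast, step by step. The forecaster reasoned that a shift of a saturated carbon of this kind is disfavoured. It reasoned that C8 would have to bridge C1 and C3 at once in the transition state. From this alone the forecaster expected a high barrier. The forecaster argued that the product gives up the extended conjugation of the reactant. It reasoned that C3 would become tetrahedral and that the cumulated unit would be less stabilised than the conjugated chain. The step should therefore be uphill, in the forecaster's view, and the transition state was expected to be late. The forecaster expected C8 to sit closer to C3 than to C1. It guessed both bridging distances from what it thought typical for a carbon migrating over three atoms.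

I commit to that picture and turn to the calculation. Geometry comes before energy. At the saddle point the calculation gives C8-C3 at 2.41 Å and C8-C1 at 2.18 Å at the transition state. For the bonding I need a definition: the bond orders are of Wiberg's kind, in the IAO basis and the charges are IAO charges, at B3LYP-D3(BJ)/def2-SVP on the data set's geometries. The calculation then gives a C8-C3 bond order of 0.26 at the transition state and a C8-C1 bond order of 0.40. On how far each has come: C8-C3 has made 27% of its change in bond order, and C8-C1 has made 59% of its change in bond order. The backbone of the ring shows a C1-C7 bond order of 1.55 and a C3-C7 bond order of 1.15. The charges give C8 with a charge of -0.27 e, C1 with a charge of 0.16 e and C3 with a charge of 0.21 e.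

Next the energies. One convention covers them: unless something else is named, an energy here is an electronic energy at B3LYP-D3/TZVP in the gas phase, and a barrier is counted from the reactant as the data set optimised it on its own. The RGD1 data set gives the energies, at B3LYP-D3/TZVP; ours, on the set's geometries, are the bond orders and charges, at B3LYP-D3(BJ)/def2-SVP; the set assigned the saddle point to this reaction with a trained classifier, and it reports no path followed from it at a DFT level. For the climb the calculation gives a 78.5 kcal/mol barrier in electronic energy at B3LYP-D3/TZVP in the gas phase (above the reactant as the data set optimised it on its own). Between the two sides it gives a reaction energy of 17.1 kcal/mol in electronic energy at B3LYP-D3/TZVP in the gas phase (between the molecules of the two sides, each as the data set optimised it on its own). For the way back it gives a reverse barrier of 61.4 kcal/mol in electronic energy at B3LYP-D3/TZVP in the gas phase (above the product as the data set optimised it on its own).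

Now I go through the items one at a time. On the forming bond: the blind forecast of 2.10 Å for C8-C3 at the transition state was 0.31 Å too short. On the breaking bond: the forecast of 2.25 Å for C8-C1 was 0.07 Å too long, which counts as a hit. On the position of the saddle point: the blind forecast that the transition state would be late does not hold: the saddle point is central. On the height of the climb: the blind forecast of 43.0 kcal/mol for the barrier in electronic energy at B3LYP-D3/TZVP in the gas phase (above the reactant as the data set optimised it on its own) was 35.5 kcal/mol too low.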